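In `C=CC[N+:5](=[CH2:1])[O-:6]`, the methylene end C1 is doubly bonded to N5. N5 carries the formal positive charge; it also bears an allyl group and O6, and O6 carries the formal negative charge. In `CO/[CH:9]=[CH:2]/C#N`, C2 and C9 are the two ends of a carbon-carbon double bond, and each of them holds one hydrogen. C2 bears the cyano group, and C9 bears the methoxy group, attached through its oxygen. The reaction as drawn is `C=CC[N+:5](=[CH2:1])[O-:6].CO/[CH:9]=[CH:2]/C#N>>C=CC[N:5]1[CH2:1][C@@H:2](C#N)[C@H:9](OC)[O:6]1`. As drawn, from left to right, this step is a 1,3-dipolar cycloaddition of a nitrone to an alkene.

The labels show which atoms meet: C1 binds C2, and O6 binds C9. So C1-C2 and O6-C9 are the two new bonds. C1-N5 drops to a single bond, and C2-C9 drops to a single bond. In the product, N5 and O6 are formally neutral, and N5 keeps its allyl group. The product holds a five-membered ring of one nitrogen, one oxygen and three carbons. In that ring, C2 keeps the cyano group and C9 the methoxy group, and both carbons are stereocentres as drawn.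

What the structures leave open is the height of the path and the place of its transition state. The transition state of this step is endo, with the cyano group as the reference group, and its reacting atoms form a ring of five atoms. The path runs in one stage. Unless the sentence names something else, read every energy as electronic energy at B3LYP-D3(BJ)/def2-SVP in the gas phase and every barrier as measured from the complex of the two partners. The bond orders are of Wiberg's kind, in the IAO basis. The distances to watch are C1-C2 and O6-C9. In the calculation, at 3% of the stretch of the path in which the bonds change, the electronic energy at B3LYP-D3(BJ)/def2-SVP in the gas phase is 3.8 kcal/mol above the complex of the two partners, with C1-C2 at 2.73 Å (bond order 0.05), O6-C9 at 2.43 Å (0.09).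

Where does the transition state lie? The transition state lies at 48% of the stretch of the path in which the bonds change. How high does the path climb? The calculation gives a barrier of 13.7 kcal/mol at B3LYP-D3(BJ)/def2-SVP in the gas phase, in electronic energy, above the complex of the two partners. Beside it stands a barrier of 15.1 kcal/mol at ωB97M-V/def2-TZVP//B3LYP-D3(BJ)/def2-SVP in the gas phase, in electronic energy, above the complex of the two partners. How far have the forming bonds come at the transition state? At the transition state the two forming bonds stand, on average, at 39% of their change in bond order; under 40% counts as early and over 60% as late, so it is early; the per cent of the stretch measures something else, the place on the way.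

The bonds to look at are again C1-C2 and O6-C9. On the computed path, at 99% of the stretch of the path in which the bonds change, the electronic energy at B3LYP-D3(BJ)/def2-SVP in the gas phase is 14.4 kcal/mol below the complex of the two partners, with C1-C2 at 1.58 Å (bond order 0.92), O6-C9 at 1.50 Å (0.88). The point at 99% of that stretch is not the path's end: its energy stands 3.2 kcal/mol above the minimum at the product end of the path. The step has a -17.6 kcal/mol reaction energy at B3LYP-D3(BJ)/def2-SVP in the gas phase, in electronic energy, between the minima at the two ends of the path.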